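The two reactions are drawn as `C/[N:8]=[N+:2](\C)[N-:3]C(=O)CC#N.Cl[C:6]#[CH:7]>>C[N:8]1[N:2](C)[N:3](C(=O)CC#N)[C:6](Cl)=[CH:7]1` for the chloro member and `C/[N:8]=[N+:2](\C)[N-:3]C(=O)CC#N.C[C:6]#[CH:7]>>C[N:8]1[N:2](C)[N:3](C(=O)CC#N)[C:6](C)=[CH:7]1` for the methyl member. In both, a chain of three nitrogens carries a methyl group on N8, a methyl group on N2 and an acyl group with a cyano end on N3. On the other partner, C7 bears a hydrogen and its neighbour C6 bears the group that varies, chlorine or methyl. Two bonds form, N8-C7 and N3-C6, so the chain closes onto the triple bond and a ring of five atoms results. The varied group therefore stands directly on an atom that gains a bond.

What should chlorine on C6 do, set beside a methyl group? The forecaster pictured the nitrogen chain as a nucleophilic partner for the alkyne. Chlorine should pull electron density out of the triple bond and lower its empty orbital, and that should make the alkyne a better acceptor. The forecaster reasoned that the forming N3-C6 bond would benefit directly from this. A methyl group should do the opposite and make the triple bond a poorer acceptor. The forecaster concluded that the electronic effect would decide the matter, and it expected the chloro member to have the lower barrier. The forecaster guessed a definite size for the gap as well.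

Unless something else is named, an energy here is an electronic energy at ωB97M-V/def2-TZVP on geometries from B3LYP-D3(BJ)/def2-SVP in the gas phase, and a barrier is counted from the separated molecules. Now the barriers. The blind forecast that the chloro member would have the lower barrier does not hold: the barrier in electronic energy above the separated molecules at ωB97M-V/def2-TZVP//B3LYP-D3(BJ)/def2-SVP in the gas phase for the chloro member, 13.4 kcal/mol, is higher than that for the methyl member, 12.1 kcal/mol. Going from the methyl member to the chloro member, the barrier in electronic energy above the separated molecules at ωB97M-V/def2-TZVP//B3LYP-D3(BJ)/def2-SVP in the gas phase of the chloro member lies 1.3 kcal/mol above that of the methyl member. On the size of that gap, the blind forecast of 2.5 kcal/mol for the gap by which the chloro member would lie below the other, both barriers taken in electronic energy above the separated molecules at ωB97M-V/def2-TZVP//B3LYP-D3(BJ)/def2-SVP in the gas phase, came out 3.8 kcal/mol too large.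

How far have the two new bonds come at the transition state? Here by bond order is meant the Wiberg bond order in the IAO basis, at B3LYP-D3(BJ)/def2-SVP. The transition state is early in both members.

Take the bond on the varied carbon. C6 carries the group that was changed, and N3-C6 is the new bond that closes on it. The two members are about the same in the N3-C6 distance, the share of its change in bond order that N8-C7 has made and the share of its change in bond order that N3-C6 has made, all at the transition state.

The other new bond, N8-C7, closes on C7, the neighbour of the varied carbon. For this bond, N8-C7 at the transition state of the methyl member, 2.05 Å, is shorter than that bond at the transition state of the chloro member, 2.10 Å. Pairing the two new bonds within each member, N8-C7 at the transition state of the methyl member, 2.05 Å, is shorter than N3-C6, 2.26 Å, and N8-C7 at the transition state of the chloro member, 2.10 Å, is shorter than N3-C6, 2.26 Å.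

Where does the step end? In the drawn product, C6 and C7 are joined by a double bond and N8-N2 drops to a single bond. The reaction energy in electronic energy between the separate, relaxed molecules of the two sides at ωB97M-V/def2-TZVP//B3LYP-D3(BJ)/def2-SVP in the gas phase for the chloro member, -62.6 kcal/mol, is lower than that for the methyl member, -60.6 kcal/mol.

One further pair of barriers remains. The barrier in electronic energy above the separated molecules at B3LYP-D3(BJ)/def2-SVP in the gas phase for the methyl member, 5.8 kcal/mol, is lower than that for the chloro member, 8.1 kcal/mol.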